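Across `C[C:2]#[N+:8][C-:7](c1ccccc1)[CH:3]=[CH2:5]>>C[C:2]1=[N:8][C:7](c2ccccc2)=[CH:3][CH2:5]1`, one bond has to be made, C2-C5, and no bond has to be broken; the remaining changes are changes of bond order along the chain of atoms C2, N8, C7, C3 and C5. As drawn, from left to right, this step is a 1,5-electrocyclisation of a C-vinyl nitrile ylide.

The reactant `[CH2:5]=[CH:3][C-:7]([N+:8]#[C:2]C)c1ccccc1` is an open chain that carries two formal charges on neighbouring atoms: a positive charge on N8 and a negative charge on C7. C2 is the carbon joined to N8 by the triple bond, and its one substituent is a methyl group. N8 has C2 and C7 as its two neighbours and bears no hydrogen. C7 also bears no hydrogen; its three neighbours are N8, C3 and the ipso carbon of the phenyl group. C3 carries one hydrogen and is joined by a double bond to C5, the methylene end of the vinyl group. The two atoms of the new bond, C2 and C5, thus stand at opposite ends of the chain, with N8, C7 and C3 between them. C7-N8 is drawn as a single bond on both sides of the reaction.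

The product `C[C:2]1=[N:8][C:7](c2ccccc2)=[CH:3][CH2:5]1` is neutral as drawn. The new bond C2-C5 closes a ring of five atoms, in which C2-N8 is a double bond, C3-C5 drops to a single bond and C7-C3 rises to a double bond. The methyl group stays on C2 and the phenyl group on C7, while C5 is now a ring methylene.

Gas phase, electronic energies, barriers from the reactant at its lowest located minimum; the geometries come from B3LYP-D3(BJ)/def2-SVP. This step's barrier reads 12.2 kcal/mol at B3LYP/def2-SVP and 11.4 kcal/mol at B3LYP-D3(BJ)/def2-SVP, a move by -0.8 kcal/mol. For that change the class's median is -0.8 kcal/mol over 66 steps computed alike; eight of ten lie between -1.5 kcal/mol and -0.2 kcal/mol; this step lies inside that span. In eight of ten or more of these steps the class's median, added to the barrier at B3LYP/def2-SVP, gave the barrier at B3LYP-D3(BJ)/def2-SVP to within 0.7 kcal/mol: on a next step of the class computed alike allow for that much. For this step too the sum came within the allowance: 11.4 kcal/mol, 0.0 kcal/mol from its barrier at B3LYP-D3(BJ)/def2-SVP; without the median added the miss is 0.8 kcal/mol; this step is one of the 66 steps counted.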